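In `C=[C:4]([O:7]O)/[CH:2]=[C:1](\C)N>>C=[C:4]=[CH:2][C:1](C)(N)[O:7]O`, the reactant has an amino group and a methyl group on C1, one hydrogen on C2, and a hydroperoxy group and a methylene end on C4. Sorted by what happens to the bonds, this step stands with steps that start from one molecule, from two public data sets, recomputed alike, in which likewise a carbon-oxygen bond forms, a carbon-oxygen bond breaks, a carbon-carbon single bond becomes a double bond and a carbon-carbon double bond becomes a single bond. Of a structure only the changing bonds, and which of them have an atom in common, decide on membership; 10 non-hydrogen atoms is the largest member's size. The reactant is an open-chain diene: one carbon-carbon double bond joins C1 and C2, the other joins C4 and the methylene carbon, and the single bond C4-C2 links the two. O7 is the oxygen of the hydroperoxy group attached to C4; the other oxygen of that group carries its hydrogen. C1 and C4 are both bonded to C2 and are not bonded to each other, so the three carbons form a chain with C2 in the middle. In the step, C1-O7 forms and C4-O7 breaks, which shifts the hydroperoxy group from C4 to C1. C1-C2 drops to a single bond and C4-C2 rises to a double bond. At the saddle point C1, C2, C4 and O7 make up a ring of four atoms. The product is an allene, with C4 doubly bonded to both C2 and the methylene carbon and bearing no oxygen, while C1 now has four single bonds, to the methyl group, the amino group, O7 and C2. Electronic energies in the gas phase, barriers from the minimum at the reactant end of the path; both levels on geometries from B3LYP-D3(BJ)/def2-SVP. At B3LYP-D3(BJ)/def2-SVP this step's barrier is 54.0 kcal/mol, at ωB97M-V/def2-TZVP 55.7 kcal/mol: a move by +1.7 kcal/mol. Its class, 302 steps computed alike, has a median of +0.7 kcal/mol for that change, with eight of ten from -1.5 kcal/mol to +4.4 kcal/mol: this step lies inside that span. A median move of +0.7 kcal/mol is less than the scatter around it: the allowance counts for more than the median; take the barrier at B3LYP-D3(BJ)/def2-SVP of a next step computed alike and add the median of its class; the barrier at ωB97M-V/def2-TZVP should lie within 3.7 kcal/mol of that: the sum lay that near in eight of ten or more of the steps counted. If nothing is added, this step's barrier at B3LYP-D3(BJ)/def2-SVP is 1.7 kcal/mol off the one at ωB97M-V/def2-TZVP; once the median is added the distance is 1.0 kcal/mol (the sum: 54.7 kcal/mol): within the allowance. This step is one of the 302 steps counted.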